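`C/[C:2](=[CH:6]/[C:8](c1ccco1)=[O:3])[O:4][SiH:5](C)C`

Take the bonds to be made and broken, O3-Si5 and O4-Si5, and read them off this reaction: `C/[C:2](=[CH:6]/[C:8](c1ccco1)=[O:3])[O:4][SiH:5](C)C>>C[C:2](/[CH:6]=[C:8](/c1ccco1)[O:3][SiH:5](C)C)=[O:4]`. The step drawn here, read from left to right, is a 1,5-shift of a silyl group between the two oxygens of a silyl enol ether of a 1,3-dicarbonyl compound.

Start with the left side and go along the chain. What does C2 carry? A methyl group, the oxygen O4 and a double bond to C6. O4 is the oxygen that carries silicon, and Si5 bears one hydrogen and two methyl groups besides. C6 has one hydrogen and links C2 to C8. And C8? It has a double bond to O3, and it bears a furan ring, attached through the ring carbon next to the ring oxygen. Count the atoms from one oxygen to the other, O4, C2, C6, C8, O3, and you have a chain of five, with the silyl group on one end and a bare carbonyl oxygen on the other.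

What has to happen to that chain? O3-Si5 forms, and O4-Si5 breaks. These are the two bonds made or lost outright. Four bonds between the oxygens change their order as well. C2-O4 rises to a double bond, and C6-C2 drops to a single bond. C8-C6 rises to a double bond, and O3-C8 drops to a single bond.

What is new on the right side? C2 now bears a carbonyl oxygen beside its methyl group, and C8 bears the silyloxy group beside the furan ring. None of the bonds of the furan ring changes, and Si5 keeps its hydrogen and its two methyl groups.

Gas phase, electronic energies, barriers from the reactant at its lowest located minimum; the geometries come from B3LYP-D3(BJ)/def2-SVP. The barrier of this step: 6.7 kcal/mol at B3LYP-D3(BJ)/def2-SVP; 6.4 kcal/mol at ωB97M-V/def2-TZVP; the move, -0.3 kcal/mol. The class's own record, 96 steps computed alike: a median move of +0.1 kcal/mol, eight of ten from -0.4 kcal/mol to +0.6 kcal/mol: this step lies inside that span. The class's median move, +0.1 kcal/mol, is small: what counts on a next step of this class computed alike is the allowance: the barrier at B3LYP-D3(BJ)/def2-SVP with the median added came within 0.5 kcal/mol of the barrier at ωB97M-V/def2-TZVP in eight of ten or more of these steps. On this step itself 6.7 kcal/mol with the median added gives 6.8 kcal/mol, 0.4 kcal/mol from the 6.4 kcal/mol at ωB97M-V/def2-TZVP: within that allowance; taken as it is, the barrier at B3LYP-D3(BJ)/def2-SVP misses that at ωB97M-V/def2-TZVP by 0.3 kcal/mol; this step is itself among the 96 steps counted.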